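Student: What happens along the path of `CCOc1ccc[n:5]c1.C[CH:9](C)[Br:7]>>CCOc1ccc[n+:5]([CH:9](C)C)c1.[Br-:7]`, and how high is its barrier?

Tutor: Let us begin with the drawing and take it slowly. N5 is the ring nitrogen of `CCOc1ccc[n:5]c1`. The ethoxy group stands on a ring carbon one atom away from N5, so a single ring carbon bearing hydrogen lies between the two positions. The other partner is `C[CH:9](C)[Br:7]`. Its C9 carries two methyl groups, one hydrogen and Br7. Both partners are neutral as drawn. On the right, N5 bears a positive formal charge and Br7 has become a free bromide ion. Two bonds are involved: N5-C9 forms and C9-Br7 breaks.

The step drawn here, read from left to right, is a Menshutkin-type alkylation of an azine at nitrogen by an alkyl halide.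

Before any numbers, here is what a forecaster expected from these structures alone. The forecaster reasoned that N5 would behave as a slightly weakened pyridine nitrogen. The two methyl groups on C9 should obstruct attack from the side opposite Br7, and the forecaster thought that a secondary centre would raise the barrier. The forecaster reasoned that these methyl groups would stabilise positive charge at C9. Bromide should also leave readily, so C9-Br7 should run ahead of N5-C9. The forecaster assumed an uphill step that separates charge, and it concluded that the transition state would lie past the midpoint of the path and be late. A single saddle with no intermediate was expected, so the bonds should change in one stage.

Now we can turn to the calculation. Unless something else is named, an energy here is an electronic energy at B3LYP-D3(BJ)/ma-def2-SVP (with p functions on hydrogen) in a conductor-like polarizable continuum model of acetonitrile, and a barrier is counted from the complex of the two partners; the geometries were optimised in that medium too. Bond orders are Wiberg bond orders in the IAO basis.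

Let us walk along the path from the reactant end. The blind forecast that the path would run in one stage holds: along the path the bonds change in one stage.

Where does the transition state lie? The transition state comes at 42% of the stretch of the path in which the bonds change. The blind forecast that the transition state would be late does not hold: judged by how far the bond changes have come, the transition state is early.

Keep your eye on N5, C9 and Br7 at this saddle point: at 42% of the stretch of the path in which the bonds change the electronic energy at B3LYP-D3(BJ)/ma-def2-SVP (with p functions on hydrogen) in a conductor-like polarizable continuum model of acetonitrile is 16.2 kcal/mol above the complex of the two partners, with N5-C9 at 2.38 Å (bond order 0.21), C9-Br7 at 2.63 Å (0.40). At the transition state, C9-Br7 is further along than N5-C9.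

Do the bonds change together or one after the other? The blind forecast that C9-Br7 would change before N5-C9 along the path holds: along the path N5-C9 lags behind C9-Br7. Bond by bond, C9-Br7 reaches half of its change at 38% of the stretch of the path in which the bonds change, and N5-C9 reaches half of its change at 64% of that stretch.

So how high is the saddle point? With the energies recomputed on the same geometries, the calculation arrives at a 21.2 kcal/mol barrier in electronic energy above the complex of the two partners at ωB97M-V/def2-TZVP//B3LYP-D3(BJ)/ma-def2-SVP (with p functions on hydrogen) in a conductor-like polarizable continuum model of acetonitrile. Beside it stands a 16.2 kcal/mol barrier in electronic energy above the complex of the two partners at B3LYP-D3(BJ)/ma-def2-SVP (with p functions on hydrogen) in a conductor-like polarizable continuum model of acetonitrile. The blind forecast of 23.0 kcal/mol for the barrier in electronic energy above the complex of the two partners at B3LYP-D3(BJ)/ma-def2-SVP (with p functions on hydrogen) in a conductor-like polarizable continuum model of acetonitrile came out 6.8 kcal/mol too high.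

Now take N5-C9 and C9-Br7 once more, at the last point we will visit: at 99% of the stretch of the path in which the bonds change the electronic energy at B3LYP-D3(BJ)/ma-def2-SVP (with p functions on hydrogen) in a conductor-like polarizable continuum model of acetonitrile is 8.2 kcal/mol below the complex of the two partners, with N5-C9 at 1.68 Å (bond order 0.81), C9-Br7 at 3.22 Å (0.02). At 99% of that stretch the path is not yet at its end: the energy there lies 15.7 kcal/mol above the minimum at the product end of the path. Between the two minima, the calculation finds a reaction energy of -23.9 kcal/mol in electronic energy between the minima at the two ends of the path at B3LYP-D3(BJ)/ma-def2-SVP (with p functions on hydrogen) in a conductor-like polarizable continuum model of acetonitrile. The forecaster's assumption of an uphill step does not hold at this level: between these minima the step is downhill.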